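Student: Which bonds have to be made and broken when these two molecules react, `CC(=O)/[CH:2]=[N+:5](/C)[O-:4].C/[N:8]=[CH:9]/CC(F)F>>CC(=O)[C@H:2]1[N:5](C)[O:4][N:8](C)[C@@H:9]1CC(F)F`?

Tutor: Nothing has to be broken outright: two bonds form, C2-C9 and O4-N8. The step drawn here, read from left to right, is a 1,3-dipolar cycloaddition of a nitrone to an imine. This way round is one of two ways in which these two partners could add; calculation alone does not settle which way such partners take in an experiment.

Take the nitrone first, `CC(=O)/[CH:2]=[N+:5](/C)[O-:4]`. It carries a formal positive charge on N5 and a formal negative charge on O4. N5 bears a methyl group and is double-bonded to C2, and C2 bears one hydrogen and an acetyl group. The imine, `C/[N:8]=[CH:9]/CC(F)F`, has a methyl group on N8, and N8 is double-bonded to C9. C9 bears one hydrogen and a methylene carbon, and the carbon beyond that carries two fluorine atoms. As the two new bonds form, C2-N5 drops to a single bond and C9-N8 drops to a single bond. In the product, `CC(=O)[C@H:2]1[N:5](C)[O:4][N:8](C)[C@@H:9]1CC(F)F`, the atoms C2, N5, O4, N8 and C9 stand in a five-membered ring, the formal charges are gone, and C2 and C9 are stereocentres as drawn. The transition state of this step is exo, with the acetyl carbonyl group s-trans to the reacting C2-N5 double bond.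

A barrier is counted from the separated molecules; the barriers told here are electronic energies, all at B3LYP-D3(BJ)/def2-SVP; a solvent model enters by single points alone, on the geometries optimised in the gas phase. For this step a barrier of 19.3 kcal/mol in the gas phase stands beside one of 21.0 kcal/mol in a conductor-like polarizable continuum model of toluene; that makes a shift of +1.7 kcal/mol. Looking at all 65 counted steps of this class, the median of the shifts is +1.9 kcal/mol, and +1.2 kcal/mol to +2.5 kcal/mol is the span of eight in ten; this step is not one of the counted; it lies within that span. Turning to a further step of this class, add 1.9 kcal/mol to the value in the gas phase, and the result estimates that step's barrier in the conductor-like model of toluene, in most cases within 0.7 kcal/mol, the farthest that the span runs from its median; the margin speaks of the shift alone and leaves open whether the continuum model is right. On the present step 19.3 kcal/mol plus 1.9 kcal/mol comes out at 21.2 kcal/mol; computed in the conductor-like model of toluene, the barrier is 21.0 kcal/mol, a distance of 0.2 kcal/mol, inside the margin; the barrier in the gas phase, left as it is, lies 1.7 kcal/mol from the value computed in the conductor-like model of toluene.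

How often such an estimate holds was counted on some computed cases of the class; for further cases it may hold less often.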